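`CC(C)/[CH:8]=[S+:5]/[O-:4].C/[CH:9]=[CH:3]/C(F)(F)F>>CC(C)[C@H:8]1[S:5][O:4][C@@H:9](C)[C@@H:3]1C(F)(F)F`

`CC(C)/[CH:8]=[S+:5]/[O-:4].C/[CH:9]=[CH:3]/c1ccoc1>>CC(C)[C@@H:8]1[S:5][O:4][C@H:9](C)[C@H:3]1c1ccoc1`

Each of the two reactions drawn here, read from left to right, is a 1,3-dipolar cycloaddition of a sulfine (a thiocarbonyl oxide) to an alkene.

One group separates the two structures: the trifluoromethyl member has a trifluoromethyl group on C3 of the alkene, and the 3-furyl member has a 3-furyl group, a five-membered ring with one oxygen atom, joined to C3 through a ring carbon. Everything else in the drawings is shared. The sulfine is the same in both members: C8 carries an isopropyl group and one hydrogen and is double-bonded to S5, which bears a formal positive charge, and S5 is singly bonded to O4, which bears a formal negative charge. The alkene is drawn trans, with the double bond C3-C9 and a methyl group on C9. In both members two bonds form, C8-C3 and O4-C9, and no drawn bond breaks. C8-S5 drops to a single bond, and C3-C9 drops to a single bond. The changed group stands directly on a reacting atom: C3 is one end of the new bond C8-C3. The products are saturated five-membered rings running C8, S5, O4, C9, C3, with no formal charge on sulfur or oxygen, and with the isopropyl group on C8, the methyl group on C9 and the changed group on C3.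

Electronic energy and the gas phase apply to every barrier here; the energies at both levels rest on the geometries optimised at B3LYP-D3(BJ)/def2-SVP; two barriers that lie 1.0 kcal/mol or less apart count as too close to call; a barrier means, for both members, the height above the separated molecules. The members are compared by their endo transition states, and the exo ones are left out. Endo and exo go by the alkene's methyl group here, and not by its trifluoromethyl or aryl group.

The barriers at B3LYP-D3(BJ)/def2-SVP are 5.8 kcal/mol for the trifluoromethyl member and 6.9 kcal/mol for the 3-furyl member: the trifluoromethyl member has the lower barrier, by 1.1 kcal/mol.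

At ωB97M-V/def2-TZVP, the trifluoromethyl member has a barrier of 17.6 kcal/mol and the 3-furyl member one of 17.9 kcal/mol; with 0.3 kcal/mol between the two, the barriers are too close to call.

Going from B3LYP-D3(BJ)/def2-SVP to ωB97M-V/def2-TZVP, the barrier of the trifluoromethyl member moves by +11.8 kcal/mol, that of the 3-furyl member by +11.0 kcal/mol; the gap, the 3-furyl member's barrier less the trifluoromethyl member's, goes from +1.1 kcal/mol to +0.3 kcal/mol: a move of 0.8 kcal/mol.

Among 436 counted pairs that 356 reactions of the class form, the sizes of the moves have these medians: 11.6 kcal/mol for a barrier, 0.7 kcal/mol for a gap; for eight of ten gaps the move is 1.1 kcal/mol or less; where the gap is called at B3LYP-D3(BJ)/def2-SVP, in 297 pairs, the order holds at ωB97M-V/def2-TZVP in 249, turns in none and is too close to call in 48; this pair is among those counted.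

With a further pair of the class in view, the estimate of the gap at ωB97M-V/def2-TZVP is the gap at B3LYP-D3(BJ)/def2-SVP, to within 1.1 kcal/mol in eight cases of ten; a barrier by itself moves by 11.6 kcal/mol in the median, at least twice as far as a gap (0.7 kcal/mol); the 1.1 kcal/mol comes from the spread of the gaps' moves and says nothing of the error of either level.

For this pair the gap's move is 0.8 kcal/mol: within the 1.1 kcal/mol that covers eight cases of ten; the trifluoromethyl member has the lower barrier at B3LYP-D3(BJ)/def2-SVP; at ωB97M-V/def2-TZVP the two are too close to call.

How often such an estimate holds was counted on some computed cases of the class; for further cases it may hold less often.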